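I start with what the forecaster could see. It had the two structures, the bonds that change, the level and the medium. It had not one number of the calculation. I put myself in the same seat and read the drawing.

The step is `C[c:4]1[n:2][n:1][cH:11][n:5][n:3]1.CN(C)/[CH:6]=[CH:10]/C#N>>CN(C)[C@H:6]1[C@@H:11]2[N:1]=[N:2][C@@:4](C)([N:3]=[N:5]2)[C@@H:10]1C#N`.

The step drawn here, read from left to right, is a Diels-Alder reaction of an azine with an alkene.

Partner A is `C[c:4]1[n:2][n:1][cH:11][n:5][n:3]1`, which bears N1, N2, N3, C4, N5 and C11, and partner B is `CN(C)/[CH:6]=[CH:10]/C#N`, which bears C6 and C10.

I walk round the ring of partner A. It has six atoms, in the order C4, N2, N1, C11, N5, N3. C4 carries the methyl group. C11 carries a hydrogen. C4 and C11 stand opposite each other, so partner B spans the ring from one carbon to the other. In partner B, C6 carries the dimethylamino group and C10 carries the cyano group. Two bonds form: C4-C10 and C11-C6. C10-C6 drops to a single bond. N2-N1 rises to a double bond, and so does N3-N5. The product is a bridged bicycle, with the two nitrogen pairs as its azo bridges.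

Now the forecaster's reasoning, step by step. The forecaster reasoned that electrons would flow from the highest occupied orbital of partner B into the low empty orbital of partner A. The forecaster judged partner B strongly rich in electrons and partner A strongly poor in them. It inferred that the gap between the interacting orbitals would be small. It expected a barrier that the cyano and methyl groups would raise somewhat above the lowest possible case.

Then the lengths. The forecaster reasoned that the dimethylamino group would push electron density through the double bond onto C10. It expected C10 to be the more nucleophilic alkene carbon and C11 the more electrophilic ring carbon. It expected C4-C10 to be clearly more advanced than C11-C6 since the first charge transfer would go through C10. It thought that developing positive character on C6 would keep C11-C6 long. It expected an early transition state with both forming bonds still long.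

Now the calculation, one question at a time. I start with the new bond at C4. The optimised structure has a C4-C10 distance of 1.89 Å at the transition state. The forecast of 2.15 Å for C4-C10 turned out 0.26 Å too long.

Next, the bond at C11. The saddle point holds a C11-C6 distance of 2.39 Å. The forecast of 2.55 Å for C11-C6 turned out 0.16 Å too long.

For scale I turn to the product, with a C4-C10 distance of 1.57 Å at the product end of the path and a C11-C6 distance of 1.59 Å.

I need a second measure now. For what comes, charges are IAO charges and bond orders are Wiberg bond orders in the IAO basis, at B3LYP-D3(BJ)/def2-SVP. The two new bonds stand at a bond order of 0.56 for C4-C10 at the transition state and a bond order of 0.22 for C11-C6. C4-C10 has made 61% of its change in bond order. C11-C6 has made 25% of its change in bond order. On average the two forming bonds stand at 43% of their change in bond order. Put into one number, the step has a synchronicity of 0.58 at the transition state. The blind forecast that the transition state would be early does not hold: this is a central transition state.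

What does the old ring look like at that point? Between the nitrogen pairs I read a bond order of 1.58 for N3-N5 at the transition state and a bond order of 1.62 for N2-N1. The bonds at C4 carry a bond order of 1.13 for C4-N3 and a bond order of 1.11 for C4-N2. The bonds at C11 carry a bond order of 1.27 for N5-C11 and a bond order of 1.28 for N1-C11. Between the two carbons of partner B I find a bond order of 1.21 for C10-C6. I note the shape of the whole path and move on: the path has a single stage.

How much charge has crossed between the partners at the saddle point? Partner B has given up 0.30 e of charge at the transition state, and partner A has taken up 0.30 e of charge at the transition state.

Which frontier pair lies closer in energy? The gap from the HOMO of partner B to the LUMO of partner A at B3LYP-D3(BJ)/def2-SVP, 2.9 eV, is smaller than the gap from the HOMO of partner A to the LUMO of partner B at B3LYP-D3(BJ)/def2-SVP, 6.1 eV. That pair is made of the HOMO of partner B at -5.9 eV at B3LYP-D3(BJ)/def2-SVP and the LUMO of partner A at -3.0 eV at B3LYP-D3(BJ)/def2-SVP.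

Only the energies are left. The level is ωB97M-V/def2-TZVP//B3LYP-D3(BJ)/def2-SVP in the gas phase, the energies are given in electronic energy and a barrier is counted from the complex of the two partners, unless something else is named. I take the two ends of the path to begin with, and they are separated by a reaction energy that comes to -2.8 kcal/mol between the minima at the two ends of the path, in electronic energy at ωB97M-V/def2-TZVP//B3LYP-D3(BJ)/def2-SVP in the gas phase.

Then the climb itself. The calculation gives a barrier of 25.4 kcal/mol above the complex of the two partners, in electronic energy at ωB97M-V/def2-TZVP//B3LYP-D3(BJ)/def2-SVP in the gas phase. The blind forecast of 13.0 kcal/mol for the barrier in electronic energy above the complex of the two partners at ωB97M-V/def2-TZVP//B3LYP-D3(BJ)/def2-SVP in the gas phase turned out 12.4 kcal/mol too low.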